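`Cl[c:8]1o[cH:5][cH:4][cH:7]1.C/[CH:2]=[CH:6]/C=O`

Student: If a paper quotes a barrier for this cycloaddition, how far does that number depend on the level at which it was obtained?

Tutor: Let us read the bonds off the structures before touching any number. Two new bonds have to be made: C8-C6 forms and C5-C2 forms. No bond is broken outright. Inside the furan, C8-C7 drops to a single bond and C4-C5 drops to a single bond, while C7-C4 rises to a double bond. In the enal, C6-C2 drops to a single bond.

The diene is `Cl[c:8]1[cH:7][cH:4][cH:5]o1`, a ring of five atoms with chlorine on C8. The dienophile is `C/[CH:2]=[CH:6]/C=O`, where C2 bears the methyl group and C6 bears the aldehyde group. The whole change, with labels, is `Cl[c:8]1o[cH:5][cH:4][cH:7]1.C/[CH:2]=[CH:6]/C=O>>C[C@H:2]1[C@H:5]2O[C@:8](Cl)([CH:7]=[CH:4]2)[C@@H:6]1C=O`. In the product `C[C@H:2]1[C@@H:5]2[CH:4]=[CH:7][C@@:8](Cl)(O2)[C@@H:6]1C=O` the ring oxygen bridges C5 and C8. At the saddle point the reacting atoms form a ring of six atoms, with the endo arrangement and the enal s-cis.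

Now we need a convention for the energies: energies are given in electronic energy at B3LYP-D3(BJ)/def2-SVP in the gas phase, unless something else is named, and a barrier is counted from the separated molecules. The saddle point and the minima on both sides were optimised at that level, and each other level is a single point on those structures.

How high is the climb at the geometry's own level, and what does the product return? The optimised structures yield a barrier in electronic energy above the separated molecules at B3LYP-D3(BJ)/def2-SVP in the gas phase that comes to 14.6 kcal/mol. Beside it stands a reaction energy in electronic energy between the separate, relaxed molecules of the two sides at B3LYP-D3(BJ)/def2-SVP in the gas phase that comes to -8.5 kcal/mol.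

What comes of leaving out the correction term in the name? That single point has a barrier in electronic energy above the separated molecules at B3LYP/def2-SVP//B3LYP-D3(BJ)/def2-SVP in the gas phase that comes to 24.4 kcal/mol. Against the home level, going from B3LYP-D3(BJ)/def2-SVP to B3LYP/def2-SVP//B3LYP-D3(BJ)/def2-SVP, in electronic energy in the gas phase, raises the barrier, counted from the separated molecules, by 9.8 kcal/mol. The two sides are then separated by a reaction energy in electronic energy between the separate, relaxed molecules of the two sides at B3LYP/def2-SVP//B3LYP-D3(BJ)/def2-SVP in the gas phase that comes to 1.1 kcal/mol.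

What of the other basis set? Here we find a barrier in electronic energy above the separated molecules at B3LYP-D3(BJ)/6-31G(d)//B3LYP-D3(BJ)/def2-SVP in the gas phase that comes to 14.6 kcal/mol, and going from B3LYP-D3(BJ)/def2-SVP to B3LYP-D3(BJ)/6-31G(d)//B3LYP-D3(BJ)/def2-SVP, in electronic energy in the gas phase, moves the barrier, counted from the separated molecules, by 0.1 kcal/mol, which counts as about the same.

Two levels remain. One has a barrier in electronic energy above the separated molecules at M06-2X/6-311+G(d,p)//B3LYP-D3(BJ)/def2-SVP in the gas phase that comes to 17.4 kcal/mol, and going from B3LYP-D3(BJ)/def2-SVP to M06-2X/6-311+G(d,p)//B3LYP-D3(BJ)/def2-SVP, in electronic energy in the gas phase, raises the barrier, counted from the separated molecules, by 2.8 kcal/mol. For the other, going from B3LYP-D3(BJ)/def2-SVP to ωB97X-D/def2-TZVP//B3LYP-D3(BJ)/def2-SVP, in electronic energy in the gas phase, raises the barrier, counted from the separated molecules, by 7.3 kcal/mol.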